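`CC(=O)[C:5]1=[CH:4][CH:1]=[CH:9][C:2](C)(C)[S:3]1`

An acetyl group sits on C5 and two methyl groups sit on C2. Between these two ring carbons stands S3, bonded to both, and the ring has six atoms: S3, C5, C4, C1, C9 and C2. C2 is saturated and carries no hydrogen, while C5 and C4 share one ring double bond and C1 and C9 share the other. The reaction as drawn is `CC(=O)[C:5]1=[CH:4][CH:1]=[CH:9][C:2](C)(C)[S:3]1>>CC(=O)[C:5](/[CH:4]=[CH:1]\[CH:9]=[C:2](C)C)=[S:3]`. The step drawn here, read from left to right, is a six-electron ring opening of a 2H-thiopyran, in which the bond from sulfur to the saturated ring carbon breaks, to an open-chain thiocarbonyl compound with a cis middle double bond.

Read from the drawing, S3-C2 breaks. S3-C5 rises to a double bond, C2-C9 rises to a double bond and C1-C4 rises to a double bond. C9-C1 drops to a single bond and C4-C5 drops to a single bond. The open chain keeps the acetyl group on C5, and the two methyl groups stand on an alkene carbon there.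

From these structures the forecaster reasoned that no hydrogen would migrate and no second bond would be made. It concluded that one transition state should link the two ends directly and that the path should run in one stage. The two methyl groups on C2 should weaken the breaking bond and lower the barrier. The acetyl group on C5 should stabilize the open form through conjugation. The forecaster judged the new carbon-sulfur double bond to be weak, and it reasoned that the step should be mildly uphill. The forecaster inferred its barrier from these opposing effects. The forecaster expected a mildly uphill step and a long, soft bond to sulfur to give a central transition state.

Now the path itself. Unless something else is named, barriers are counted from the minimum at the reactant end of the path and given in electronic energy, in the gas phase, at B3LYP-D3(BJ)/def2-SVP. The charges are IAO charges and the bond orders are of Wiberg's kind, in the IAO basis. The bond to watch is S3-C2. The point at 25% of the stretch of the path in which the bonds change has an electronic energy at B3LYP-D3(BJ)/def2-SVP in the gas phase of 14.4 kcal/mol above the minimum at the reactant end of the path, with 2.19 Å for S3-C2 (bond order 0.78).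

Where does the transition state lie? 71% of the stretch of the path in which the bonds change lies before the transition state. The blind forecast that the transition state would be central does not hold: at the transition state the breaking bond stands at 75% of its change in bond order; under 40% counts as early and over 60% as late, so it is late; the per cent of the stretch measures something else, the place on the way.

How high is the transition state? The calculation gives a barrier of 31.4 kcal/mol above the minimum at the reactant end of the path, in electronic energy at ωB97M-V/def2-TZVP//B3LYP-D3(BJ)/def2-SVP in the gas phase. The path itself has a barrier of 23.6 kcal/mol above the minimum at the reactant end of the path, in electronic energy at B3LYP-D3(BJ)/def2-SVP in the gas phase. The blind forecast of 27.0 kcal/mol for the barrier in electronic energy above the minimum at the reactant end of the path at B3LYP-D3(BJ)/def2-SVP in the gas phase was 3.4 kcal/mol too high.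

Beyond the barrier, S3-C2 is the bond to read again. The point at 99% of the stretch of the path in which the bonds change has an electronic energy at B3LYP-D3(BJ)/def2-SVP in the gas phase of 22.3 kcal/mol above the minimum at the reactant end of the path, with 2.90 Å for S3-C2 (bond order 0.10). The point at 99% of that stretch is not the path's end: its energy stands 3.4 kcal/mol above the minimum at the product end of the path. The step shows a reaction energy that comes to 18.9 kcal/mol between the minima at the two ends of the path, in electronic energy at B3LYP-D3(BJ)/def2-SVP in the gas phase.

How many stages does the path have? The blind forecast that the path would run in one stage holds: along the path the bonds change in one stage.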